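The forecaster could see the two drawn molecules, the list of bonds that change, and the method and medium asked about; it could see no energy, no distance and no bond order from the calculation. The reaction is `C[C:2](=[O:4])[CH2:3][CH2:8]O.C[C-:7]=[NH2+:1]>>[H]/[N:1]=[C:7](\C)[CH2:3][C:2](C)([OH:4])[CH2:8]O`. Partner A is `C[C-:7]=[NH2+:1]`, which bears N1, C7 and H1, and partner B is `C[C:2](=[O:4])[CH2:3][CH2:8]O`, which bears C2, C3, O4 and C8. As drawn, C7 carries a formal negative charge and N1 a formal positive one, while C2 and O4 make up a ketone group that is flanked by a methyl group and by the methylene C3. In the product C7 is attached to C3, the methylene C8 with its hydroxyl group has moved from C3 to C2, and H1 has moved from N1 to O4. Three bonds form and two break, and the carbon-oxygen double bond of the ketone is drawn as a single bond in the product.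

The forecaster reasoned that the shift of C8 onto C2 would be costly because the migrating carbon has to bridge two centres while its bond to the origin weakens. It reasoned that so many bond changes at once should push the barrier up further. The proton transfer was thought to be easy. The forecaster expected it to trail the motion of the heavy atoms slightly, since O4 should become basic only once C8 has begun to bond to C2. The forecaster pictured H1 at the saddle point roughly midway between N1 and O4, with its bond to nitrogen clearly stretched and its contact to oxygen already short. The forecaster judged that bond making and bond breaking would be balanced at the saddle point, so that the transition state should be central along the path.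

The geometry comes before the energy. At the optimised saddle point the carbon skeleton shows a C8-C3 distance of 2.23 Å at the transition state, set against a C8-C3 distance of 1.53 Å at the reactant end of the path. The two new carbon-carbon contacts differ in length: C3-C7 at the transition state, 2.30 Å, is longer than C2-C8, 2.09 Å. For the proton, the bond to nitrogen starts from an N1-H1 distance of 1.03 Å at the reactant end of the path and the saddle point has an N1-H1 distance of 1.05 Å at the transition state. The forecast of 1.25 Å for N1-H1 is 0.20 Å longer than the calculated value. On the oxygen side the computed structure has an O4-H1 distance of 1.77 Å, where the product will have an O4-H1 distance of 0.98 Å at the product end of the path. As to this contact, the blind forecast of 1.30 Å for O4-H1 at the transition state is 0.47 Å shorter than the calculated value.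

How far each bond has come is the next question, and here by bond order is meant the Wiberg bond order in the IAO basis, by charge the IAO charge, at B3LYP-D3(BJ)/def2-SVP. Among the heavy atoms, C8-C3 stands at 71% of its change in bond order at the transition state, whereas C2-C8 stands at 36% of its change in bond order and C3-C7 stands at 31% of its change in bond order. For the proton, N1-H1 stands at 9% of its change in bond order and O4-H1 stands at 8% of its change in bond order. Over the whole set, the several forming and breaking bonds have made 31% of their change in bond order on average. On the place of the saddle point along the path: the blind forecast that the transition state would be central does not hold: the saddle point is early.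

Which molecule pays for this geometry is answered by the distortion analysis: the electronic distortion energy of partner A at B3LYP-D3(BJ)/def2-SVP in the gas phase, 1.6 kcal/mol, is smaller than that of partner B, 59.1 kcal/mol. Against this cost stands an electronic interaction energy of -20.6 kcal/mol between the two distorted partners at the transition state at B3LYP-D3(BJ)/def2-SVP in the gas phase.

The height of the barrier remains. For the energies, what follows is electronic energy at ωB97M-V/def2-TZVP on geometries from B3LYP-D3(BJ)/def2-SVP in the gas phase wherever nothing else is named, with each barrier counted from the complex of the two partners. The step ends at a reaction energy of -42.3 kcal/mol in electronic energy between the minima at the two ends of the path at ωB97M-V/def2-TZVP//B3LYP-D3(BJ)/def2-SVP in the gas phase. The climb to the saddle point comes out as a 58.1 kcal/mol barrier in electronic energy above the complex of the two partners at ωB97M-V/def2-TZVP//B3LYP-D3(BJ)/def2-SVP in the gas phase. The blind forecast of 40.0 kcal/mol for the barrier in electronic energy above the complex of the two partners at ωB97M-V/def2-TZVP//B3LYP-D3(BJ)/def2-SVP in the gas phase lies 18.1 kcal/mol under the calculated value.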